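`N#C[C@H:6]([O:9][CH:2]=[CH2:5])[CH:7]=[CH2:8]`

Start at C6: it carries the cyano group and is bonded to O9 and C7. O9 is also bonded to C2, and C2 is doubly bonded to the methylene end C5. C7 is doubly bonded to the methylene end C8. You can read all of that in the reaction as drawn: `N#C[C@H:6]([O:9][CH:2]=[CH2:5])[CH:7]=[CH2:8]>>N#C/[CH:6]=[CH:7]\[CH2:8][CH2:5][CH:2]=[O:9]`.

Now compare the two sides. C5-C8 forms and O9-C6 breaks. Along with them, C2-O9 rises to a double bond and C6-C7 rises to a double bond, while C5-C2 drops to a single bond and C7-C8 drops to a single bond. The cyano group stays on C6 in the product.

As drawn, from left to right, this step is a Claisen-type [3,3]-sigmatropic rearrangement of an allyl vinyl or allyl aryl ether, sulfide or amine.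

What would you expect from the structures alone? Take a blind forecast made from them. The forecaster pictured a concerted shift through one cyclic transition state, so the path should run in one stage. It reasoned that the electron-withdrawing cyano group on C6 should favour a dissociative character, so O9-C6 should change before C5-C8. It thought the new carbonyl and the conjugated nitrile should make the step clearly exothermic, so the transition state should lie on the early side. The forecaster argued that the unsubstituted rearrangement of this class should serve as the yardstick, and that the cyano group and the product conjugation should lower its barrier.

Now to the calculation. Unless the sentence names something else, read every energy as electronic energy at B3LYP-D3(BJ)/def2-SVP in the gas phase and every barrier as measured from the minimum at the reactant end of the path. For the bonds, bond orders are Wiberg bond orders in the IAO basis.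

How many stages does the path have? The blind forecast that the path would run in one stage holds: the path has a single stage.

Fix your eye on C5-C8 and O9-C6. 3% of the way along the stretch of the path in which the bonds change, the electronic energy at B3LYP-D3(BJ)/def2-SVP in the gas phase lies 10.2 kcal/mol above the minimum at the reactant end of the path; C5-C8 measures 2.74 Å (bond order 0.04), O9-C6 measures 1.48 Å (0.87).

Where does the transition state lie? The transition state lies at 37% of the stretch of the path in which the bonds change. The reacting atoms there form a ring of six atoms, in the chair shape.

How high is that saddle point? The calculation gives a 28.3 kcal/mol barrier above the minimum at the reactant end of the path, in electronic energy at ωB97M-V/def2-TZVP//B3LYP-D3(BJ)/def2-SVP in the gas phase. The path itself shows a 21.7 kcal/mol barrier above the minimum at the reactant end of the path, in electronic energy at B3LYP-D3(BJ)/def2-SVP in the gas phase. The blind forecast of 26.0 kcal/mol for the barrier in electronic energy above the minimum at the reactant end of the path at B3LYP-D3(BJ)/def2-SVP in the gas phase came out 4.3 kcal/mol too high.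

Do C5-C8 and O9-C6 change together or one after the other? The blind forecast that O9-C6 would change before C5-C8 along the path has the numbers leaning in its favour: they put O9-C6 ahead, though not by enough on every measure for a firm call. Bond by bond, O9-C6 has made half of its change by 35% of the stretch of the path in which the bonds change, and C5-C8 has made half of its change by 56% of that stretch.

As for the position of the saddle point, the blind forecast that the transition state would be early does not hold: the two forming and breaking bonds have made 40% of their change in bond order at the transition state, on average: by that measure (under 40% early, over 60% late) it is central; where it lies on the way, in per cent of the stretch, is another measure.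

Return now to C5-C8 and O9-C6. 98% of the way along the stretch of the path in which the bonds change, the electronic energy at B3LYP-D3(BJ)/def2-SVP in the gas phase lies 13.0 kcal/mol below the minimum at the reactant end of the path; C5-C8 measures 1.67 Å (bond order 0.90), O9-C6 measures 2.44 Å (0.03).

From the point at 98% of that stretch the energy has 12.7 kcal/mol yet to fall to the minimum at the product end of the path. The whole step shows a -25.7 kcal/mol reaction energy between the minima at the two ends of the path, in electronic energy at B3LYP-D3(BJ)/def2-SVP in the gas phase.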